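`COC(=O)[C@H:4]1[CH2:9][C@@H:1]2[CH:6]=[CH:7][C@H:2]1[CH:11]=[CH:5]2`

How high is the barrier of the step below, and on what does the quoted number depend?

The ester group sits on C4, which is bonded to C2 and to the methylene carbon C9, and C9 is bonded to C1. C1 and C2 are the bridgeheads, joined by two arms that hold C6-C7 and C5-C11, each drawn as a double bond. The reaction as drawn is `COC(=O)[C@H:4]1[CH2:9][C@@H:1]2[CH:6]=[CH:7][C@H:2]1[CH:11]=[CH:5]2>>COC(=O)[CH:4]=[CH2:9].[cH:1]1[cH:6][cH:7][cH:2][cH:11][cH:5]1`. The step drawn here, read from left to right, is a retro-Diels-Alder loss of an alkene from a bicyclooctadiene to an arene. So C1-C9 and C2-C4 break, C4-C9 rises to a double bond, and the ring through C1, C6, C7, C2, C11 and C5 becomes the arene, while the ester group stays on C4.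

From these structures the forecaster reasoned that forming the arene ring should drive the step. It expected the ester group on C4 to take up developing radical or charge character. It expected this conjugation, in the path with the ester carbonyl s-cis to the forming C4-C9 double bond, to lower the barrier against a saturated analogue. It expected the carbonyl near the ring hydrogens to cost a little in return. The forecaster reasoned that the two broken single bonds would be only partly repaid by the new double bond, the arene ring and the conjugation with the ester group. It reasoned that separation would also lose the dispersion between the fragments. It expected the fragmentation to be uphill in electronic energy.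

For the numbers, energies are given in electronic energy at ωB97M-V/def2-TZVP//B3LYP-D3(BJ)/def2-SVP in the gas phase, unless something else is named, and a barrier is counted from the reactant at its lowest located minimum. The calculation finds a barrier of 30.0 kcal/mol in electronic energy above the reactant at its lowest located minimum at ωB97M-V/def2-TZVP//B3LYP-D3(BJ)/def2-SVP in the gas phase. The blind forecast of 34.0 kcal/mol for the barrier in electronic energy above the reactant at its lowest located minimum at ωB97M-V/def2-TZVP//B3LYP-D3(BJ)/def2-SVP in the gas phase came out 4.0 kcal/mol too high.

As for the level of theory, on the geometries optimised at B3LYP-D3(BJ)/def2-SVP, the saddle point's and those of the minima on both sides, the barrier in electronic energy above the reactant at its lowest located minimum in the gas phase comes to 22.6 kcal/mol at B3LYP-D3(BJ)/def2-SVP, 23.0 kcal/mol at B3LYP/6-31G(d), 22.0 kcal/mol at B3LYP-D3(BJ)/6-31G(d), 31.6 kcal/mol at ωB97X-D/def2-SVP and 30.0 kcal/mol at ωB97M-V/def2-TZVP. Of the shifts, going from B3LYP-D3(BJ)/def2-SVP to B3LYP/6-31G(d)//B3LYP-D3(BJ)/def2-SVP, in electronic energy in the gas phase, moves the barrier, counted from the reactant at its lowest located minimum, by 0.4 kcal/mol, which counts as about the same. Next, going from B3LYP-D3(BJ)/def2-SVP to B3LYP-D3(BJ)/6-31G(d)//B3LYP-D3(BJ)/def2-SVP, in electronic energy in the gas phase, moves the barrier, counted from the reactant at its lowest located minimum, by 0.6 kcal/mol, which counts as about the same. Then, going from B3LYP-D3(BJ)/def2-SVP to ωB97X-D/def2-SVP//B3LYP-D3(BJ)/def2-SVP, in electronic energy in the gas phase, raises the barrier, counted from the reactant at its lowest located minimum, by 9.0 kcal/mol.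

The step has a reaction energy in electronic energy between the minima at the two ends of the path at ωB97M-V/def2-TZVP//B3LYP-D3(BJ)/def2-SVP in the gas phase that comes to -5.4 kcal/mol. The path also has a reaction energy in electronic energy between the minima at the two ends of the path at B3LYP-D3(BJ)/def2-SVP in the gas phase that comes to -11.7 kcal/mol. The two sides have a reaction energy in electronic energy between the separate, relaxed molecules of the two sides at ωB97M-V/def2-TZVP//B3LYP-D3(BJ)/def2-SVP in the gas phase that comes to -1.2 kcal/mol. The blind forecast of 7.0 kcal/mol for the reaction energy in electronic energy between the separate, relaxed molecules of the two sides at ωB97M-V/def2-TZVP//B3LYP-D3(BJ)/def2-SVP in the gas phase came out 8.2 kcal/mol too high.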